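Bonds to make and break, reading `Fc1c(F)c(F)c([C:7]2=[CH:8][C@H:4]([SiH3:2])[CH:6]=[CH:5]2)c(F)c1F>>Fc1c(F)c(F)c([C:7]2=[CH:5][C@@H:6]([SiH3:2])[CH:4]=[CH:8]2)c(F)c1F`: Si2-C6 forms and Si2-C4 breaks. As drawn, from left to right, this step is a [1,5]-sigmatropic shift of a silyl group around a cyclopentadiene ring.

Reactant first. It's a cyclopentadiene, a five-membered all-carbon ring made of C4, C6, C5, C7 and C8, with double bonds drawn at C7-C8 and C6-C5. C4 is the one saturated ring carbon: it carries the silyl group through Si2, plus one hydrogen, and has single bonds to its ring neighbours C6 and C8. C5, C6 and C8 carry one hydrogen each. C7 carries no hydrogen; its substituent is a pentafluorophenyl group, a benzene ring with fluorine on all five free positions. Note for later: no bond of that aryl group changes, and it stays on C7 on both sides of the arrow. Silicon keeps its three hydrogens too. C7 sits two bonds away from C4, through C8, and two bonds away from C6, through C5.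

Inside the ring, C6-C5 drops to a single bond and C7-C8 drops to a single bond, while C4-C8 rises to a double bond and C5-C7 rises to a double bond. The product, `Fc1c(F)c(F)c([C:7]2=[CH:5][C@@H:6]([SiH3:2])[CH:4]=[CH:8]2)c(F)c1F`, is a cyclopentadiene again: C6 is now the saturated ring carbon, bearing the silyl group and one hydrogen, C4 is a doubly bonded ring carbon with one hydrogen, and the aryl-bearing C7 has its double bond to C5. The geometries come from B3LYP-D3(BJ)/def2-SVP; the barriers, electronic energies in the gas phase, count from the reactant at its lowest located minimum. This step's barrier is 14.0 kcal/mol at B3LYP-D3(BJ)/def2-SVP and 12.5 kcal/mol at ωB97M-V/def2-TZVP: it moves by -1.5 kcal/mol. Of its class 212 steps are computed alike: for them that move has a median of -1.7 kcal/mol, and eight of ten lie between -2.6 kcal/mol and -1.3 kcal/mol: this step lies inside that span. A next step of this class computed alike: its barrier at B3LYP-D3(BJ)/def2-SVP plus the class's median, give or take 0.9 kcal/mol, is what to expect at ωB97M-V/def2-TZVP: it held in eight of ten or more of these steps. On this step itself 14.0 kcal/mol with the median added gives 12.3 kcal/mol, 0.2 kcal/mol from the 12.5 kcal/mol at ωB97M-V/def2-TZVP: within that allowance.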